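The reaction as drawn, `CC(C)(C)/[CH:7]=[N+:2](/C)[O-:6].O=[N+]([O-])[CH:4]=[CH2:8]>>CC(C)(C)[C@@H:7]1[N:2](C)[O:6][C@@H:4]([N+](=O)[O-])[CH2:8]1`, brings two sets of groups next to each other, and these can be read off directly. On the nitrone side, C7 carries a hydrogen and a tert-butyl group and is double-bonded to N2. N2 carries a methyl group and a formal positive charge, and its neighbour O6 carries a formal negative charge. On the alkene side, C4 carries a hydrogen and the nitro group and is double-bonded to C8, a methylene end. As drawn, from left to right, this step is a 1,3-dipolar cycloaddition of a nitrone to an alkene.

Two bonds form, C7-C8 and O6-C4, so the drawn product holds a five-membered ring made of C7, N2, O6, C4 and C8. In that ring C8 lies between C7 and C4, and O6 lies between N2 and C4. As drawn, C7-N2 drops to a single bond and C8-C4 drops to a single bond, while N2-O6 is drawn single on both sides. The formal charges on N2 and O6 are absent from the drawn product. The tert-butyl group stays on C7, the methyl group on N2 and the nitro group on C4, and both C7 and C4 are stereocentres in the product as drawn.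

For the numbers along the path, the level is B3LYP-D3(BJ)/def2-SVP in the gas phase, the energies are given in electronic energy and a barrier is counted from the complex of the two partners, unless something else is named. Bond orders enter as well, and charges are IAO charges and bond orders are Wiberg bond orders in the IAO basis. The atoms to watch are C7 and C8, and O6 and C4. The point at 25% of the stretch of the path in which the bonds change has an electronic energy at B3LYP-D3(BJ)/def2-SVP in the gas phase of 9.1 kcal/mol above the complex of the two partners, with 2.40 Å for C7-C8 (bond order 0.18), 2.47 Å for O6-C4 (0.11).

Where does the transition state lie? The transition state comes at 45% of the stretch of the path in which the bonds change. How high does that saddle point stand? The calculation gives a 12.1 kcal/mol barrier at B3LYP-D3(BJ)/def2-SVP in the gas phase, in electronic energy, above the complex of the two partners, and beside it stands a 16.3 kcal/mol barrier at ωB97M-V/def2-TZVP//B3LYP-D3(BJ)/def2-SVP in the gas phase, in electronic energy, above the complex of the two partners. How far have the two forming bonds come at that saddle point? At the transition state the two forming bonds stand, on average, at 35% of their change in bond order; under 40% counts as early and over 60% as late, so it is early; the per cent of the stretch measures something else, the place on the way.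

Do C7-C8 and O6-C4 change together or one after the other? Along the path C7-C8 changes before O6-C4. In terms of place on the path, C7-C8 is half changed at 47% of the stretch of the path in which the bonds change, and O6-C4 is half changed at 71% of that stretch. The path has a single stage.

Beyond the saddle point, the bonds to read are again C7-C8 and O6-C4. The point at 99% of the stretch of the path in which the bonds change has an electronic energy at B3LYP-D3(BJ)/def2-SVP in the gas phase of 19.0 kcal/mol below the complex of the two partners, with 1.57 Å for C7-C8 (bond order 0.96), 1.47 Å for O6-C4 (0.93). The path goes on beyond the point at 99% of that stretch: the energy there is still 6.4 kcal/mol above the minimum at the product end of the path. The calculation assigns the step a reaction energy of -25.4 kcal/mol at B3LYP-D3(BJ)/def2-SVP in the gas phase, in electronic energy, between the minima at the two ends of the path.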